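Student: Which atoms change partners in this step, and what does it tell me about a further step of its kind?

Tutor: Start with the groups at the reacting atoms, as the drawing has them: `C[C:1]([O:4][CH2:3][C:9](Oc1ccccc1)=[CH2:2])=[S:7]>>C[C:1](=[O:4])[S:7][CH2:2][C:9](Oc1ccccc1)=[CH2:3]`. The step drawn here, read from left to right, is a [3,3] rearrangement of an O-allylic thiono compound to the S-allylic thiolo compound, drawn as one step. The reactant is `[CH2:2]=[C:9]([CH2:3][O:4][C:1](C)=[S:7])Oc1ccccc1`. In it, C1 carries a methyl group, a double bond to S7 and a single bond to O4. O4 is bonded to C3, a methylene carbon attached to C9. C9 bears a phenoxy group and a double bond to C2, the terminal methylene carbon of the reactant. The product is `[CH2:3]=[C:9]([CH2:2][S:7][C:1](C)=[O:4])Oc1ccccc1`. In this molecule, C1 carries the methyl group, a double bond to O4 and a single bond to S7. S7 is bonded to C2, here a methylene carbon attached to C9. C9 bears the phenoxy group and a double bond to C3, the terminal methylene carbon of the product. S7-C2 forms and O4-C3 breaks. C1-O4 rises to a double bond and S7-C1 drops to a single bond. C3-C9 rises to a double bond and C9-C2 drops to a single bond.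

Reaction energies are differences between the reactant and the product, each at its lowest located minimum; one set of geometries, optimised at B3LYP-D3(BJ)/def2-SVP, serves both levels; all energies are electronic energies in the gas phase. At M06-2X/def2-TZVP this step's reaction energy is -12.9 kcal/mol; at ωB97M-V/def2-TZVP it is -14.2 kcal/mol, a shift of -1.3 kcal/mol. For this class (344 counted steps), the shift has a median of -1.4 kcal/mol, eight of ten from -1.8 kcal/mol to -1.1 kcal/mol; among those counted, this step lies inside that span. For a further step of this class, its reaction energy at M06-2X/def2-TZVP less 1.4 kcal/mol stands for the one at ωB97M-V/def2-TZVP, give or take 0.4 kcal/mol, as far as that span reaches from the median; it is the shift's spread that the margin measures: how near either level comes to the true value is another matter. Applied to this step, the rule turns -12.9 kcal/mol into -14.3 kcal/mol (less 1.4 kcal/mol), against -14.2 kcal/mol at ωB97M-V/def2-TZVP, a gap of 0.1 kcal/mol, inside the margin.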